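In `[CH2:5]=[O+:7][O-:4].Fc1cccc(C[OH:2])c1>>Fc1cccc(C[O:2][CH2:5][O:7][OH:4])c1`, C5-O2 and O4-H2 have to be made and O2-H2 has to be broken. The step drawn here, read from left to right, is an addition of the O-H bond of a single water or alcohol molecule across a carbonyl oxide, computed in the gas phase. The carbonyl oxide on the left is a chain of three heavy atoms: C5 is a methylene carbon with two hydrogens, joined by a double bond to O7, and O7 is joined by a single bond to the terminal O4. As drawn, O7 bears the formal positive charge and O4 the formal negative charge. The alcohol is a benzene ring with two substituents in a meta relation, a fluorine atom and a hydroxymethyl group, whose oxygen is O2 and whose hydroxyl hydrogen is H2. The product is one neutral molecule, a hydroperoxide. Its chain runs from the benzylic methylene carbon through O2, C5, O7 and O4 to H2. H2 passes from O2 to O4. O2 ends as an ether oxygen between two carbons, and C5 carries O2 and O7 beside its two hydrogens. C5-O7 drops to a single bond, and the product side shows no formal charges. Electronic energies in the gas phase are used throughout; one set of geometries, optimised at B3LYP-D3(BJ)/def2-SVP, serves both levels; a reaction energy is the difference between the separate, relaxed molecules of the two sides. At B3LYP-D3(BJ)/def2-SVP this step's reaction energy is -55.5 kcal/mol; at B3LYP-D3(BJ)/def2-TZVP it is -48.9 kcal/mol; that is a shift of +6.6 kcal/mol. Over 95 counted steps of this class, the same change of level shifts the reaction energy by +8.8 kcal/mol in the median, by +6.6 kcal/mol to +10.3 kcal/mol in eight of ten; this step, one of those counted, lies at the lower end of that span. With a further step of this class in hand, the estimate of the reaction energy at B3LYP-D3(BJ)/def2-TZVP is the value at B3LYP-D3(BJ)/def2-SVP plus 8.8 kcal/mol, with a margin of 2.2 kcal/mol, that span's farthest reach from its median; that margin is on the change of level alone. For this step the rule yields -55.5 kcal/mol plus 8.8 kcal/mol, that is -46.7 kcal/mol, against -48.9 kcal/mol at B3LYP-D3(BJ)/def2-TZVP, a gap of 2.2 kcal/mol, inside the margin.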